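The step as drawn is `[CH2:2]=[S+:7][O-:1].c1coc([C:5]#[CH:3])n1>>c1coc([C:5]2=[CH:3][O:1][S:7][CH2:2]2)n1`. As drawn, from left to right, this step is a 1,3-dipolar cycloaddition of a sulfine (a thiocarbonyl oxide) to an alkyne. In the sulfine, C2 is a methylene end bearing two hydrogens and double-bonded to S7, which carries the formal positive charge; O1, single-bonded to S7, carries the formal negative charge. The alkyne has one hydrogen on C3 and an oxazole ring on C5, attached through the ring carbon that lies between the ring oxygen and the ring nitrogen. Two bonds form: C2-C5 joins the methylene carbon to the alkyne carbon that bears the oxazole ring, and O1-C3 joins the sulfine oxygen to the alkyne carbon that bears the hydrogen. C5-C3, a triple bond in the alkyne, is a double bond in the product. C2-S7 drops to a single bond. The product contains a five-membered ring made up of C5, C3, O1, S7 and C2, and S7 and O1 carry no formal charge there. The barriers told here are electronic energies, all at B3LYP-D3(BJ)/def2-SVP; as its zero a barrier has the separated molecules; no structure was relaxed in a solvent model: each such model acts on the gas-phase geometries as they are. This step's barrier stands at 8.6 kcal/mol in the gas phase and at 10.7 kcal/mol in a conductor-like polarizable continuum model of toluene, a shift of +2.1 kcal/mol with the change of medium. Looking at all 695 counted steps of this class, the shifts centre on a median of +1.7 kcal/mol, with eight of ten inside +0.9 kcal/mol to +2.3 kcal/mol; this step belongs to those counted and lies within that span. For a further step that belongs to this class, to get the barrier in the conductor-like model of toluene, add 1.7 kcal/mol to the one in the gas phase; the margin that goes with the estimate is 0.8 kcal/mol, the span's greatest distance from the median; the margin tells how well the one medium's barrier can stand in for the other's, nothing on the continuum model's accuracy. On the present step 8.6 kcal/mol plus 1.7 kcal/mol comes out at 10.3 kcal/mol, beside 10.7 kcal/mol computed in the conductor-like model of toluene, and that leaves 0.4 kcal/mol, inside the margin; with nothing added the gap would be 2.1 kcal/mol. Oxidised sulfur needs a larger basis than def2-SVP. This step's gas-phase barrier is better taken from ωB97M-V/def2-TZVP, which on the same geometries gives 18.5 kcal/mol.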